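`CC(=O)O[C:6]1=[CH:7][CH:1]=[CH:5][C@@:8]1(C)[CH:2]=O`

Start with what you can read off the drawing. The ring has five carbons. C8 is its saturated carbon, and it carries a methyl group and a formyl group, whose carbon is C2. Next to C8 stands C6, which carries an acetoxy group and belongs to the C6-C7 double bond. The other ring double bond is C1-C5, and C5 closes the ring back to C8. Here is the step: `CC(=O)O[C:6]1=[CH:7][CH:1]=[CH:5][C@@:8]1(C)[CH:2]=O>>CC(=O)O[C@:6]1([CH:2]=O)[CH:7]=[CH:1][CH:5]=[C:8]1C`. The step drawn here, read from left to right, is a [1,5]-sigmatropic shift of an acyl group around a cyclopentadiene ring.

So what must change? C2-C8 breaks and C2-C6 forms, so the formyl group moves from C8 to C6 and the methyl group stays on C8. The ring bonds answer to that: C6-C7 drops to a single bond, C7-C1 rises to a double bond, C1-C5 drops to a single bond, and C8-C5 rises to a double bond.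

What would you expect from the structures alone? One would expect a single cyclic rearrangement, with one transition state in which C2 would be partly bonded to C8 and to C6 at once. The forecaster reasoned that a formyl group should be a good migrating group because its carbonyl pi system could overlap with the diene in that bridged arrangement. The forecaster thought that this overlap should lower the energy of the bridge and that the barrier should be kept down. The forecaster argued that C2 would stay bonded to the ring throughout, so that the breaking of C2-C8 and the making of C2-C6 should run together. It reasoned that the two partial bonds should be alike at the transition state, and that this point should lie midway between the two ends. It expected the path to run on to the product with no intermediate.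

Now to the calculation. Before you follow the path, a word on the energies: unless something else is named, an energy here is an electronic energy at B3LYP-D3(BJ)/def2-SVP in the gas phase, and a barrier is counted from the minimum at the reactant end of the path. For the bonds, by bond order is meant the Wiberg bond order in the IAO basis, by charge the IAO charge. Keep your eye on C2-C6 and C2-C8: at 25% of the stretch of the path in which the bonds change the electronic energy at B3LYP-D3(BJ)/def2-SVP in the gas phase is 6.8 kcal/mol above the minimum at the reactant end of the path, with C2-C6 at 2.16 Å (bond order 0.12), C2-C8 at 1.60 Å (0.82).

Where does the transition state lie? The transition state comes at 55% of the stretch of the path in which the bonds change. Its place by bond order: the blind forecast that the transition state would be central holds: the two forming and breaking bonds have made 50% of their change in bond order at the transition state, on average: by that measure (under 40% early, over 60% late) it is central; where it lies on the way, in per cent of the stretch, is another measure.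

How high is the barrier? The calculation gives a 15.6 kcal/mol barrier in electronic energy above the minimum at the reactant end of the path at ωB97M-V/def2-TZVP//B3LYP-D3(BJ)/def2-SVP in the gas phase. The path itself shows a 15.4 kcal/mol barrier in electronic energy above the minimum at the reactant end of the path at B3LYP-D3(BJ)/def2-SVP in the gas phase. The blind forecast of 22.0 kcal/mol for the barrier in electronic energy above the minimum at the reactant end of the path at B3LYP-D3(BJ)/def2-SVP in the gas phase was 6.6 kcal/mol too high. The blind forecast that the path would run in one stage holds: the path runs in one stage.

Do the two bonds at C2 change together or one after the other? C2-C6 is half changed at 58% of the stretch of the path in which the bonds change, and C2-C8 is half changed at 53% of that stretch. The blind forecast that the two bonds would change together along the path is left without a verdict here.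

Look once more at C2-C6 and C2-C8: at 99% of the stretch of the path in which the bonds change the electronic energy at B3LYP-D3(BJ)/def2-SVP in the gas phase is 3.7 kcal/mol above the minimum at the reactant end of the path, with C2-C6 at 1.58 Å (bond order 0.84), C2-C8 at 2.25 Å (0.09). The point at 99% of that stretch is not the path's end: its energy stands 2.3 kcal/mol above the minimum at the product end of the path. For the whole step the computed value is a reaction energy of 1.4 kcal/mol in electronic energy between the minima at the two ends of the path at B3LYP-D3(BJ)/def2-SVP in the gas phase.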